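`C[CH2:6][OH:9].COC(=O)C[C@H](C)[CH:2]=[O:7]>>C[CH:6]=[O:9].COC(=O)C[C@H](C)[CH2:2][OH:7]`

`C[CH2:6][OH:9].C[C@H](c1ccncc1)[CH:2]=[O:7]>>C[CH:6]=[O:9].C[C@H](c1ccncc1)[CH2:2][OH:7]`

Each of the two reactions drawn here, read from left to right, is an uncatalysed transfer of two hydrogens from an alcohol to a carbonyl group.

Ethanol is the same in both reactions, and so is the aldehyde end of its partner, in the (methoxycarbonyl)methyl member and in the 4-pyridyl member alike. Ethanol brings C6, which carries H6, and O9, which carries H9. The aldehyde brings its carbonyl carbon C2 and its carbonyl oxygen O7. Two bonds form, H6-C2 and H9-O7, and two break, H6-C6 and O9-H9. C6-O9 rises to a double bond, and C2-O7 drops to a single bond. The one group that is changed hangs on the carbon bonded to C2, a stereocentre that also carries a methyl group and a hydrogen. In the (methoxycarbonyl)methyl member it is a methylene joined to a methyl ester. In the 4-pyridyl member it is a six-membered ring with one nitrogen, bonded through the ring carbon opposite that nitrogen. The stereocentre makes and breaks no bond, and the atom by which the group is attached lies two bonds from C2. Ethanol ends as acetaldehyde, and each aldehyde ends as a primary alcohol, with the former H6 on C2 and the former H9 on O7.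

One set of geometries, from B3LYP-D3(BJ)/def2-SVP, serves both levels; no lower barrier is named where the two lie within 1.0 kcal/mol; electronic energy and the gas phase apply to every barrier here; either member's barrier starts from the separated molecules.

The (methoxycarbonyl)methyl member comes to a barrier of 19.9 kcal/mol at B3LYP-D3(BJ)/def2-SVP, the 4-pyridyl member to one of 18.9 kcal/mol: 1.0 kcal/mol apart, and so too close to call.

The (methoxycarbonyl)methyl member's barrier stands at 25.0 kcal/mol and the 4-pyridyl member's at 23.0 kcal/mol at B3LYP-D3(BJ)/def2-TZVP, a gap of 2.0 kcal/mol with the 4-pyridyl member as the lower.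

From B3LYP-D3(BJ)/def2-SVP to B3LYP-D3(BJ)/def2-TZVP the (methoxycarbonyl)methyl member's barrier moves by +5.1 kcal/mol and the 4-pyridyl member's by +4.1 kcal/mol; the 4-pyridyl member's barrier less the (methoxycarbonyl)methyl member's makes a gap of -1.0 kcal/mol before the change and of -2.0 kcal/mol after, a move of 1.0 kcal/mol.

Taking the counted pairs of the class together, 257 pairs of 234 reactions, by size, the median move is 5.5 kcal/mol for a barrier and 0.4 kcal/mol for a gap, and eight gaps of ten move by 0.8 kcal/mol or less; taken over the 139 pairs whose gap is called at B3LYP-D3(BJ)/def2-SVP: the same order at B3LYP-D3(BJ)/def2-TZVP in 107, the other order in none, too close to call in 32; this pair is among those counted.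

With a further pair of the class in view, the gap at B3LYP-D3(BJ)/def2-TZVP is usually found within 0.8 kcal/mol of the gap at B3LYP-D3(BJ)/def2-SVP; a single barrier is another matter: its median move, 5.5 kcal/mol, is at least twice the gap's, 0.4 kcal/mol; these numbers leave aside how near either level comes to the truth.

The gap of this pair moves by 1.0 kcal/mol, which lies beyond the 0.8 kcal/mol that covers eight cases of ten; and an order that cannot be called at B3LYP-D3(BJ)/def2-SVP is called at B3LYP-D3(BJ)/def2-TZVP: the lower barrier is the 4-pyridyl member's.

How often such an estimate holds was counted on some computed cases of the class; for further cases it may hold less often.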